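The bonds to be made and broken are read from `Brc1ccc(C[C:4]#[CH:3])cc1.C[B:6](Cl)[Cl:1]>>C[B:6](Cl)/[C:4](Cc1ccc(Br)cc1)=[CH:3]\[Cl:1]`: C4-B6 and C3-Cl1 form, and B6-Cl1 breaks. The step drawn here, read from left to right, is a haloboration of an alkyne, boron and the halogen adding to one side over four centres. The four reacting atoms are C3, C4, B6 and Cl1. In the terminal alkyne `[CH:3]#[C:4]Cc1ccc(Br)cc1` a triple bond joins C3 and C4. C3 is the terminal carbon and carries a hydrogen atom. C4 is the internal carbon and carries a methylene group, which links it to a benzene ring with a bromine atom para to that link. The boron compound `C[B:6](Cl)[Cl:1]` is methylboron dichloride. B6 has three bonds as drawn: to the methyl carbon, to Cl1 and to the other chlorine atom. All atoms of both molecules are drawn without formal charge. Cl1 is the chlorine atom that C3 receives, and in the same step C4-C3 drops to a double bond. In the product `C[B:6](Cl)/[C:4](=[CH:3]\[Cl:1])Cc1ccc(Br)cc1`, C4 bears B6 and the methylene group, C3 bears Cl1 and its hydrogen atom, and B6 now bears C4, the methyl group and one chlorine atom. B6 and Cl1 are drawn on the same side of the new double bond. The two barriers are taken from the separated molecules; one level serves throughout, B3LYP-D3(BJ)/def2-SVP, for geometries and harmonic frequencies too; free energies are for ideal gases at 1 atm each, 298.15 K; in this class two molecules meet at the saddle point. To reach a free energy of activation the electronic barrier is corrected for zero-point energy, for thermal enthalpy and, through minus the temperature times its change, for entropy. For this step the calculation gives 14.1 kcal/mol in electronic energy and 30.0 kcal/mol in free energy: its correction is +15.9 kcal/mol. +15.5 kcal/mol is the entropy term by itself: where two molecules moved and turned freely, one unit does so at the saddle point, and the rest has become vibration. Among 59 steps of this class the correction runs from +10.4 kcal/mol to +13.9 kcal/mol in four cases of five, with +12.3 kcal/mol as its median; the step told here lies over that range. The rule to carry over: electronic barrier plus 12.3 kcal/mol gives the barrier in free energy, within 1.9 kcal/mol for at least four in five counted steps. Here: 14.1 kcal/mol plus 12.3 kcal/mol makes 26.4 kcal/mol, against 30.0 kcal/mol computed: 3.6 kcal/mol apart, outside the margin.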